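A: One look at the drawing: `CO[C@@:8]12[CH:1]=[CH:9][C@@H:4]([C:6](=O)[O:10]1)[C:3](SC)=[CH:7]2>>CO[c:8]1[cH:1][cH:9][cH:4][c:3](SC)[cH:7]1.O=[C:6]=[O:10]`. The forecaster thought of the benzene ring that would come out of the six-membered ring.

B: What stands where on that ring, before anything moves?

A: C8 is a bridgehead. It bears the methoxy group and is joined to O10, C1 and C7. C4 is the other bridgehead, joined to C6, C9 and C3. The methylthio group stands on C3, and the double bonds of the ring are C9-C1 and C3-C7. C6 carries the carbonyl oxygen and is joined to O10, so C6 and O10 form a bridge between the two bridgeheads.

B: And what has to go?

A: Two bonds break, C4-C6 and C8-O10, and the bridge leaves as carbon dioxide. The step drawn here, read from left to right, is a retro-Diels-Alder loss of carbon dioxide from the bicyclic adduct of a 2-pyrone and an alkyne.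

B: What would bear on the barrier, from the structures alone?

A: The forecaster reasoned that the loss of carbon dioxide and the gain of a benzene ring would both pull the barrier down.

B: And the place of the transition state on the path?

A: The forecaster expected a strong driving force from those same two gains. It reasoned that so strong a driving force would give an early transition state, with both breaking bonds only moderately stretched.

B: Would the two bonds stretch equally?

A: The forecaster argued against that. It reasoned that the lone pair on the methoxy oxygen would stabilise positive character at C8 during the stretch of C8-O10. It expected less help for C4-C6, so C8-O10 should be the longer of the two distances.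

B: Then to the calculation. Where do the energies stand?

A: Barriers are counted from the minimum at the reactant end of the path; unless something else is named they are given in electronic energy, in the gas phase, at ωB97X-D/def2-SVP//B3LYP-D3(BJ)/def2-SVP. The whole step comes to a -47.6 kcal/mol reaction energy in electronic energy between the minima at the two ends of the path at ωB97X-D/def2-SVP//B3LYP-D3(BJ)/def2-SVP in the gas phase.

B: Does the medium shift the climb?

A: Going from the gas phase to a conductor-like polarizable continuum model of acetonitrile at B3LYP-D3(BJ)/def2-SVP, in electronic energy, lowers the barrier, counted from the reactant at its lowest located minimum, by 1.9 kcal/mol. Going from the gas phase to the SMD (solvation model based on density) continuum model of toluene at B3LYP-D3(BJ)/def2-SVP, in electronic energy, moves the barrier, counted from the reactant at its lowest located minimum, by 0.7 kcal/mol, which counts as about the same.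

B: And the height itself, from one method to the next?

A: The barrier in electronic energy above the minimum at the reactant end of the path in the gas phase, always with the saddle point and the minima on both sides as optimised at B3LYP-D3(BJ)/def2-SVP, comes to 4.8 kcal/mol at B3LYP-D3(BJ)/def2-SVP, 5.0 kcal/mol at B3LYP/6-31G(d), 10.0 kcal/mol at M06-2X/6-31G(d), 7.5 kcal/mol at ωB97X-D/def2-TZVP and 8.4 kcal/mol at ωB97X-D/def2-SVP. The blind forecast of 23.0 kcal/mol for the barrier in electronic energy above the minimum at the reactant end of the path at ωB97X-D/def2-SVP//B3LYP-D3(BJ)/def2-SVP in the gas phase came out 14.6 kcal/mol too high.

B: Now the saddle point. What motion belongs to it?

A: The saddle point has a single imaginary frequency of 346i cm-1, and the path runs in one stage. C4-C6 makes up 11% of the stretching of the two breaking bonds in the imaginary mode, and C8-O10 makes up 89% of the stretching of the two breaking bonds in the imaginary mode.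

B: Which distances go with that motion? Start with the carbon-carbon bond.

A: The path opens with a C4-C6 distance of 1.55 Å at the reactant end of the path and reaches a C4-C6 distance of 1.62 Å at the transition state. The forecast of 2.05 Å for C4-C6 came out 0.43 Å too long.

B: And the carbon-oxygen bond?

A: Here the geometry goes from a C8-O10 distance of 1.50 Å at the reactant end of the path to a C8-O10 distance of 1.88 Å at the transition state. On this distance, the forecast of 2.20 Å for C8-O10 came out 0.32 Å too long.

B: Now the bonding at the saddle point.

A: By bond order is meant the Wiberg bond order in the IAO basis, by charge the IAO charge, at B3LYP-D3(BJ)/def2-SVP. The saddle point carries C4-C6 with a bond order of 0.79 at the transition state and C8-O10 with a bond order of 0.45.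

B: What of the two double bonds drawn in the reactant?

A: The same structure shows C9-C1 with a bond order of 1.83 at the transition state and C3-C7 with a bond order of 1.69.

B: Which of the two breaking bonds moves sooner along the path?

A: Along the path C8-O10 changes before C4-C6.

B: And what share of the way have they covered?

A: C4-C6 has covered 12% of the way to its product bond order at the transition state, and C8-O10 has covered 44% of the way to its product bond order. The two breaking bonds have made 28% of their change in bond order on average. The blind forecast that the transition state would be early holds: the transition state is early.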